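`O=[N+]([O-])c1cccc([N:8]=[N+:6]=[N-:3])c1.C1[CH:9]=[CH:4]1`

The ring in which everything happens has five atoms: N8, N6 and N3 of the azide, and C9 and C4 of the alkene. The azide is `O=[N+]([O-])c1cccc([N:8]=[N+:6]=[N-:3])c1`, an aryl azide whose benzene ring carries a nitro group in the meta position. N8 is the nitrogen attached to the benzene ring, N6 is the middle nitrogen with the formal positive charge, and N3 is the terminal nitrogen with the formal negative charge. The other component is cyclopropene, `C1[CH:9]=[CH:4]1`, a ring of three carbons in which C9 and C4 share the double bond and the third carbon is a methylene group.

The product is `O=[N+]([O-])c1cccc([N:8]2[N:6]=[N:3][C@H:4]3C[C@@H:9]23)c1`. Reading the two sides against each other gives the bookkeeping. N8-C9 forms. N3-C4 forms. C9-C4 drops to a single bond, and it stays as the edge shared by the cyclopropane and the newly made heterocycle. Within the azide, N8-N6 drops to a single bond. The nitro group, the benzene ring and the methylene carbon appear unchanged in the drawing on both sides.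

That leaves the things a drawing cannot tell. How long are the two nitrogen-carbon contacts at the start of the stretch where the bonds change, and what has the system already paid in energy there? Where on that stretch does the top of the hill lie, and what do N8-C9 and N3-C4 look like at that place? How high is the hill, and does the path stop anywhere on the way?

Two conventions are needed for the walk along the path. For the energies, energies are given in electronic energy at B3LYP-D3(BJ)/def2-SVP in the gas phase, unless something else is named, and a barrier is counted from the complex of the two partners. For the bonds, by bond order is meant the Wiberg bond order in the IAO basis.

Start at the reactant end and look at the two gaps between the azide ends and the alkene carbons. The computed path shows that at 1% of the stretch of the path in which the bonds change the electronic energy at B3LYP-D3(BJ)/def2-SVP in the gas phase is 8.8 kcal/mol above the complex of the two partners, with N8-C9 at 2.55 Å (bond order 0.06), N3-C4 at 2.64 Å (0.05).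

Now move on toward the product and keep watching the same two contacts, this time at the place where the energy reaches its maximum. As for where that is, the transition state comes at 33% of the stretch of the path in which the bonds change. There, at 33% of the stretch of the path in which the bonds change the electronic energy at B3LYP-D3(BJ)/def2-SVP in the gas phase is 14.9 kcal/mol above the complex of the two partners, with N8-C9 at 2.27 Å (bond order 0.24), N3-C4 at 2.21 Å (0.28). On the character of this saddle point, judged by how far the bond changes have come, the transition state is early.

What about a resting place between the two ends? In the calculation, the path has a single stage.

The last matter is the height of the hill. The geometry's own method gives a barrier in electronic energy above the complex of the two partners at B3LYP-D3(BJ)/def2-SVP in the gas phase that comes to 14.9 kcal/mol. A single-point energy on the same geometries yields a barrier in electronic energy above the complex of the two partners at ωB97M-V/def2-TZVP//B3LYP-D3(BJ)/def2-SVP in the gas phase that comes to 18.8 kcal/mol.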